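`CC(=O)[N:1]=[S@@:7](C(C)C)[CH2:5][C:6](C)=[CH2:9]`

The bonds to be made and broken are C9-N1 and C5-S7, and the drawn reaction carries both: `CC(=O)[N:1]=[S@@:7](C(C)C)[CH2:5][C:6](C)=[CH2:9]>>CC(=O)[N:1]([CH2:9][C:6](C)=[CH2:5])[S:7]C(C)C`. As drawn, from left to right, this step is a [2,3] rearrangement of an allyl sulfilimine to an N-allyl sulfenamide.

The reactant is a sulfilimine in which S7 carries three groups: the nitrogen N1, an isopropyl group and the methylene carbon C5 of an allyl chain. N1 is double-bonded to S7 and bears an acetyl group. C5 is bonded to C6, the middle carbon of the chain, and C6 carries a methyl group and a double bond to the terminal methylene carbon C9. S7 is a stereocentre as drawn. The product is a sulfenamide in which N1 has three single bonds: to the acetyl carbon, to S7 and to C9. S7 has two neighbours on this side, N1 and the isopropyl carbon, and the drawing gives it no stereo mark. C9-N1 is the new bond, and it joins the nitrogen to a methylene carbon. C5-S7 is lost, and C5 is the terminal methylene carbon of the product. C6-C5 rises to a double bond, and C9-C6 drops to a single bond. The sulfur-nitrogen double bond of the reactant is a single bond in the product.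

All energies are electronic energies in the gas phase; the geometries come from B3LYP-D3(BJ)/def2-SVP and stay the same at both levels; a reaction energy is the difference between the reactant and the product, each at its lowest located minimum. For this step the calculation gives a reaction energy of -27.0 kcal/mol at B3LYP-D3(BJ)/def2-SVP and of -18.6 kcal/mol at B3LYP-D3(BJ)/def2-TZVP, a shift of +8.4 kcal/mol. In this class, with 70 steps counted, shifts run from +7.9 kcal/mol to +9.6 kcal/mol in eight cases of ten, with a median of +8.7 kcal/mol; this step is among those counted and lies inside that span. On a further step of the class, add 8.7 kcal/mol to the value at B3LYP-D3(BJ)/def2-SVP, and the result estimates that step's reaction energy at B3LYP-D3(BJ)/def2-TZVP, usually to within 0.9 kcal/mol, that span's farthest reach from its median; what the margin covers is the shift's spread among the counted steps, not the error of either level. On this step: -27.0 kcal/mol plus 8.7 kcal/mol gives -18.3 kcal/mol, where B3LYP-D3(BJ)/def2-TZVP gives -18.6 kcal/mol, 0.3 kcal/mol away, inside the margin; the rule aside, 8.4 kcal/mol separates the value at B3LYP-D3(BJ)/def2-SVP from the value at B3LYP-D3(BJ)/def2-TZVP.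

How often such an estimate holds was counted on some computed cases of the class; for further cases it may hold less often.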